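Before trusting any claim, look at what is drawn. In `[CH2:4]=[CH:1]/[CH:9]=[CH:5]\[C:3](=[CH2:7])c1ccc(O)cc1` and `[CH2:4]=[CH:1]/[CH:9]=[CH:5]\[C:3](=[CH2:7])Oc1ccccc1` the same six carbons form the chain, running C7, C3, C5, C9, C1, C4, and the one difference stands on C3. The first molecule carries a 4-hydroxyphenyl group there, joined through a ring carbon. The second carries a phenoxy group, and its oxygen sits directly on C3. C3 gains no new bond partner, but it is bonded to C7, and C7 is one of the two atoms joined by the one bond that forms, C4-C7. Closing that bond turns the open chain into a ring. C3-C7, C9-C5 and C4-C1 each drop to a single bond, and C5-C3 and C1-C9 each rise to a double bond. The varied group sits on a reacting atom, next to an end of the new bond.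

What could be concluded from that much, with no calculation at hand? The forecaster reasoned that the oxygen lone pairs on C3 would donate into the triene and ease the closure. The forecaster judged that the 4-hydroxyphenyl ring would stabilize both ends of the step, with a slight bias toward the open triene. It thought that this bias might nudge that member's barrier up a little. The forecaster concluded that the phenoxy member would have the lower barrier. It mistakenly took both groups to be remote from the forming bond, though each sits on C3, next to an end of that bond, and it reasoned that the difference should be small.

Energies are given in electronic energy at ωB97M-V/def2-TZVP//B3LYP-D3(BJ)/def2-SVP in the gas phase, unless something else is named, and a barrier is counted from the reactant at its lowest located minimum. The blind forecast that the phenoxy member would have the lower barrier does not hold: the barrier in electronic energy above the reactant at its lowest located minimum at ωB97M-V/def2-TZVP//B3LYP-D3(BJ)/def2-SVP in the gas phase for the 4-hydroxyphenyl member, 27.0 kcal/mol, is lower than that for the phenoxy member, 29.3 kcal/mol. On the size of the gap, the blind forecast of 1.5 kcal/mol for the gap by which the phenoxy member would lie below the other, both barriers taken in electronic energy above the reactant at its lowest located minimum at ωB97M-V/def2-TZVP//B3LYP-D3(BJ)/def2-SVP in the gas phase, came out 3.8 kcal/mol too large.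

What does the exchange of the group do to the barrier, then? In the calculation, the barrier in electronic energy above the reactant at its lowest located minimum at ωB97M-V/def2-TZVP//B3LYP-D3(BJ)/def2-SVP in the gas phase of the 4-hydroxyphenyl member lies 2.3 kcal/mol below that of the phenoxy member.

A barrier is one number, and a sceptic wants to know what stands behind it. For what follows, by bond order is meant the Wiberg bond order in the IAO basis, by charge the IAO charge, at B3LYP-D3(BJ)/def2-SVP. Where does each saddle point stand between reactant and product? The transition state is central in both members.

The bond to ask about now is the new one, C4-C7, whose end C7 is attached to C3. How much of its change has it made, and what charge does its other end, C4, carry? The two members are about the same in the share of its change in bond order that C4-C7 has made and the charge on C4, all at the transition state.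

C7 still needs a look, being the atom bonded to the varied position. What charge does it carry in each member? The charge on C7 at the transition state of the phenoxy member, -0.31 e, is more negative than that at the transition state of the 4-hydroxyphenyl member, -0.28 e.

That leaves the end of the path. Where does each member finish, relative to its open chain? The reaction energy in electronic energy between the separate, relaxed molecules of the two sides at ωB97M-V/def2-TZVP//B3LYP-D3(BJ)/def2-SVP in the gas phase for the phenoxy member, -21.7 kcal/mol, and that for the 4-hydroxyphenyl member, -22.4 kcal/mol, are about the same.

One check remains: what do the two barriers come to at the level of the geometries? The barrier in electronic energy above the reactant at its lowest located minimum at B3LYP-D3(BJ)/def2-SVP in the gas phase for the 4-hydroxyphenyl member, 23.9 kcal/mol, is lower than that for the phenoxy member, 26.9 kcal/mol.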